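The bonds at issue belong to this step: `[Pd+:1](<-[P:3](C)(C)C)([CH2:5][CH2:6]c1ccc(Nc2nc(-c3cccnn3)c(Cl)s2)nc1)<-[P:4](C)(C)C>>[PdH+:1]<-1(<-[CH2:5]=[CH:6]1c1cnc(cc1)Nc1nc(-c2nnccc2)c(s1)Cl)(<-[P:4](C)(C)C)<-[P:3](C)(C)C`

By the drawing, Pd1-H6 forms, and C6-H6 breaks; C6 joins Pd1 as part of the bound alkene. What happens here is a beta-hydride elimination at cationic palladium. An arrow in the drawing marks a ligand atom that lends electrons to the metal, and neighbouring carbons with arrows are held side-on as one unit. In the starting complex Pd1 bears two trimethylphosphine ligands. It is not drawn, but at the start H6 and C6 are already held by Pd1, an agostic contact. C6 carries a pyridine ring, whose amino link leads to a chlorothiazole ring bearing a pyridazine ring. The whole is a cation with one charge, taken without a counterion. Behind the coordinates and energies stands OrbMol v2, a neural network potential.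

The forecaster worked blind, having seen the structures, the kind of step and a remark on the starting form, and no number. It reasoned that the start was already primed, with H6 leaning on the cationic metal, no ligand needing to leave and no site needing to open, so only a short slide of H6 from C6 onto palladium was required while C5 and C6 rotated into a side-on alkene, and a small barrier followed. It took the phosphines to stay cis, with C5 opposite P3 and H6 opposite P4, so the new hydride would end up facing a strong donor, an unfavourable pairing that made the end form slightly uphill and pushed the saddle point late. It judged that the electron-rich aminopyridyl ring on C6 would ease the partial positive charge there as hydrogen departed and would share its electrons with the new alkene, lowering the barrier and the uphill energy a little, although the substituted carbon would hold the metal less tightly. It gave the remote chlorothiazole and pyridazine groups almost no role beyond weak polarisation. At the saddle point it therefore looked for Pd1-H6 almost fully formed and C6-H6 well stretched.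

The calculation answers as follows. On Pd1, C5 lies opposite P3 at the start and the former H6 opposite P4 at the end; rearranged forms were left out. C6-H6 moves from 1.19 Å before the step to 1.69 Å at the saddle point. The guess of 1.50 Å for C6-H6 in the transition state ended up 0.19 Å too short. Pd1-H6 goes from 1.59 Å at the saddle to 1.56 Å after the step. The forecast of 1.62 Å for Pd1-H6 in the transition state ended up 0.03 Å too long. The remaining contacts at the metal and the carbon frame move along with these. Pd1-C6 is 2.34 Å before the step and 2.31 Å in the transition structure. Pd1-C5 goes from 2.03 Å through 2.15 Å at the saddle point to 2.33 Å. Before the step C5-C6 is 1.50 Å, at the transition state 1.41 Å, after the step 1.36 Å. Pd1-P3 is 2.37 Å before the step, 2.31 Å in the transition state and 2.26 Å after the step. Pd1-P4 goes from 2.26 Å through 2.34 Å in the transition structure to 2.40 Å. The angle P3-Pd1-H6 is 84° at the transition state and 71° after the step.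

The energies come next. OrbMol v2 imitates ωB97M-V/def2-TZVPD, and a small network taught at that level on similar steps corrected its electronic energies. Electronic energies include no zero-point energy, and a hydrogen moves in this step. Gas-phase electronic energy is meant, counted from the starting minimum. The computation finds a barrier that comes to 4.9 kcal/mol. A single initial conformer underlies the barrier. For the barrier the forecast was 5.0 kcal/mol, 0.1 kcal/mol too high. Counted from the start, the final form is 2.0 kcal/mol higher. The guess for end minus start, 3.0 kcal/mol, ended up 1.0 kcal/mol too high. In one direction, forward or back, the barrier lies near the method's error.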